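Which bonds change when these two molecules meet, and how far does the barrier of the step depend on the way it is computed?

Begin with the groups that sit on and next to the reacting atoms, as drawn here: `Cl[C:2]#[N+:8][O-:1].FC(F)(F)/[N:7]=[CH:3]/c1ccccc1>>FC(F)(F)[N:7]1[C:2](Cl)=[N:8][O:1][C@@H:3]1c1ccccc1`. As drawn, from left to right, this step is a 1,3-dipolar cycloaddition of a nitrile oxide to an imine.

The nitrile oxide, `[O-:1][N+:8]#[C:2]Cl`, is an unbranched chain of four atoms: chlorine, C2, N8, O1. C2 carries the chlorine and is joined to N8 by a triple bond. N8 carries a formal positive charge and is bonded to O1, which carries a formal negative charge and has no other substituent. C2 and O1 stand at the two ends of the reacting unit, with N8 between them.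

The imine, `FC(F)(F)/[N:7]=[CH:3]/c1ccccc1`, has a double bond between N7 and C3. N7 carries the trifluoromethyl group, which places three fluorines on the carbon next to the reacting nitrogen. C3 carries a hydrogen and a phenyl ring. Neither N7 nor C3 bears a formal charge as drawn.

Now the labels show how the partners join. The C2-N7 bond forms between the chlorine-bearing carbon and the imine nitrogen. The O1-C3 bond forms between the oxygen and the imine carbon that bears the phenyl ring. C2-N8 drops from a triple to a double bond, and N7-C3 drops to a single bond.

The product holds a new five-membered ring of O1, N8, C2, N7 and C3, and as drawn it carries no formal charges. In that ring C2 keeps the chlorine, N7 keeps the trifluoromethyl group, and C3, now bearing four different groups, is drawn as one stereoisomer.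

Geometries from B3LYP-D3(BJ)/def2-SVP; on them electronic energies in the gas phase, barriers from the separated molecules. Between B3LYP-D3(BJ)/def2-SVP and ωB97M-V/def2-TZVP this step's barrier moves by +4.2 kcal/mol: from 3.8 kcal/mol to 8.0 kcal/mol. Eight of ten of the 57 steps of its class computed alike show a move between +3.4 kcal/mol and +5.4 kcal/mol, with a median of +4.3 kcal/mol: this step lies inside that span. Add the class's median to a barrier at B3LYP-D3(BJ)/def2-SVP: in eight of ten or more of these steps the sum lay within 1.1 kcal/mol of the barrier at ωB97M-V/def2-TZVP; on a next step of the class allow for as much. For this step too the sum came within the allowance: 8.1 kcal/mol, 0.1 kcal/mol from its barrier at ωB97M-V/def2-TZVP; without the median added the miss is 4.2 kcal/mol; this step is one of the 57 steps counted.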